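What exactly happens to the atoms in this step, and what does the product look like?

In `COC(=O)[C:1](C#N)=[N+:4]=[N-:5].Cl[C:7]#[CH:8]>>COC(=O)[C@@:1]1(C#N)[N:4]=[N:5][C:7](Cl)=[CH:8]1`, the reacting carbon C1 of the diazo compound carries a methyl ester group and a cyano group. Its neighbour N4 bears the formal positive charge, and the terminal nitrogen N5 bears the formal negative charge. The other molecule is a small alkyne, in which C7 carries a chlorine atom and C8 carries a hydrogen atom.

As drawn, from left to right, this step is a 1,3-dipolar cycloaddition of a diazo compound to an alkyne.

Now take the product side. Two bonds form: C1-C8 joins the diazo carbon to the hydrogen-bearing alkyne carbon, and N5-C7 joins the terminal nitrogen to the chlorine-bearing alkyne carbon. The product is a single neutral molecule built on a ring of five atoms, two of them nitrogen and three of them carbon. C1-N4 drops to a single bond, and C8-C7, drawn triple on the left, is drawn double on the right. No bond is gone outright, and no atom leaves. C1 ends up with four single bonds, to the ester carbon, the cyano carbon, N4 and C8, and it is drawn as a stereocentre with one configuration.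

Each reaction energy is taken between the separate, relaxed molecules of the two sides; the comparison is of electronic energies in the gas phase; the geometries come from B3LYP-D3(BJ)/def2-SVP and stay the same at both levels. The reaction energy of this step is -39.4 kcal/mol at M06-2X/def2-TZVP, -45.6 kcal/mol at ωB97M-V/def2-TZVP; the shift is -6.2 kcal/mol. Over 479 counted steps of this class, the shift has its median at -5.3 kcal/mol; -6.2 kcal/mol to -4.4 kcal/mol holds eight of ten; this step is among those counted and lies at the lower end of that span. For a further step of this class, its reaction energy at M06-2X/def2-TZVP less 5.3 kcal/mol stands for the one at ωB97M-V/def2-TZVP, give or take 0.9 kcal/mol (how far that span reaches from its median); it is the shift's spread that the margin measures: how near either level comes to the true value is another matter. On this step: -39.4 kcal/mol less 5.3 kcal/mol gives -44.7 kcal/mol; at ωB97M-V/def2-TZVP the calculation gives -45.6 kcal/mol, 0.9 kcal/mol away, inside the margin.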